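`CN[CH:2]=[CH2:8].C[O:1][CH3:9]`

A methylamino group sits on C2 of the carbon-carbon double bond, whose other end, C8, is an unsubstituted methylene, and the ether oxygen O1 carries the methyl carbon C9 and a second methyl group: `CN[CH:2]=[CH2:8].C[O:1][CH3:9]>>CN[CH:2]([O:1]C)[CH2:8][CH3:9]`. A class here gathers steps in which the same bonds change; in this step a carbon-carbon bond forms, a carbon-oxygen bond forms, a carbon-oxygen bond breaks and a carbon-carbon double bond becomes a single bond; its fellow members are steps that start from two molecules, from a public data set, recomputed here. Of a structure only the changing bonds, and which of them have an atom in common, decide on membership; 10 non-hydrogen atoms is the largest member's size. The molecule `[CH2:8]=[CH:2]NC` is a secondary enamine: its nitrogen bears one hydrogen and one methyl group, and C2 bears one hydrogen. The other molecule, `C[O:1][CH3:9]`, is dimethyl ether. The bond C9-O1 breaks, and C9 becomes attached to the alkene end through the new bond C9-C8. In the same step, the ether oxygen binds the nitrogen-bearing carbon through the new bond O1-C2, and C2-C8 drops to a single bond. At the saddle point, C2, C8, C9 and O1 make up a ring of four atoms. In the product `[CH3:9][CH2:8][CH:2](NC)[O:1]C`, C2 is a saturated carbon bearing a methoxy group, the methylamino nitrogen and one hydrogen, while C8 is a methylene joined to the methyl carbon C9, giving an ethyl group on C2. Both barriers are electronic energies in the gas phase, counted from the separated molecules, on geometries from B3LYP-D3(BJ)/def2-SVP. This step's barrier reads 74.7 kcal/mol at B3LYP-D3(BJ)/def2-SVP and 82.0 kcal/mol at ωB97M-V/def2-TZVP, a move by +7.3 kcal/mol. Eight of ten of the 179 steps of its class computed alike show a move between +2.7 kcal/mol and +9.2 kcal/mol, with a median of +5.3 kcal/mol: this step lies inside that span. The barrier at ωB97M-V/def2-TZVP of a next step computed alike is estimated by its barrier at B3LYP-D3(BJ)/def2-SVP with the class's median added, give or take 3.9 kcal/mol: the sum lay that near in eight of ten or more of the steps counted. Taken as it is, this step's barrier at B3LYP-D3(BJ)/def2-SVP misses the one at ωB97M-V/def2-TZVP by 7.3 kcal/mol; adding the median gives 80.0 kcal/mol and leaves 2.0 kcal/mol: within the allowance. This step is itself among the 179 steps counted.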